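`Clc1ccc([C:3]2([C:7](=[O:4])[N-:1][Cl:6])CCC2)cc1`

Exam question: how high is the barrier of the step below, and which numbers can correctly be quoted for its one saddle point?

The substrate carries a ring of four carbon atoms. One of these ring carbons, C3, bears a chlorophenyl group and the carbonyl carbon C7. C7 is double-bonded to O4 and single-bonded to N1. N1 carries the formal negative charge and the chlorine Cl6. The step as drawn is `Clc1ccc([C:3]2([C:7](=[O:4])[N-:1][Cl:6])CCC2)cc1>>Clc1ccc([C:3]2([N:1]=[C:7]=[O:4])CCC2)cc1.[Cl-:6]`. Reading the two sides against each other, C3-N1 forms, C3-C7 breaks and N1-Cl6 breaks, which sets chloride free. C7-N1 rises to a double bond. As drawn, from left to right, this step is a Hofmann rearrangement of an N-haloamide anion to an isocyanate and a halide ion.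

Three questions are open. How high is the saddle point above the reactant? What becomes of that number as one kind of energy gives way to the next? From which point is it counted?

Unless the sentence names something else, read every energy as electronic energy at ωB97M-V/def2-TZVP on geometries from B3LYP-D3(BJ)/ma-def2-SVP (with p functions on hydrogen) in a conductor-like polarizable continuum model of water and every barrier as measured from the reactant at its lowest located minimum; the geometries were optimised in that medium too. The answer begins with a 21.4 kcal/mol barrier at ωB97M-V/def2-TZVP//B3LYP-D3(BJ)/ma-def2-SVP (with p functions on hydrogen) in a conductor-like polarizable continuum model of water, in electronic energy, above the reactant at its lowest located minimum. Next in line stands a 19.8 kcal/mol barrier at ωB97M-V/def2-TZVP//B3LYP-D3(BJ)/ma-def2-SVP (with p functions on hydrogen) in a conductor-like polarizable continuum model of water, in electronic energy with zero-point energy, above the reactant at its lowest located minimum.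

The enthalpy of activation is the enthalpy of the transition state minus that of the reactant. The calculation places it as a 20.0 kcal/mol barrier at ωB97M-V/def2-TZVP//B3LYP-D3(BJ)/ma-def2-SVP (with p functions on hydrogen) in a conductor-like polarizable continuum model of water, in enthalpy, above the reactant at its lowest located minimum. The free energy comes next, and its harmonic form yields a 19.2 kcal/mol barrier at ωB97M-V/def2-TZVP//B3LYP-D3(BJ)/ma-def2-SVP (with p functions on hydrogen) in a conductor-like polarizable continuum model of water, in free energy (harmonic, 1 atm), above the reactant at its lowest located minimum. What does the treatment of the low modes do to this? The answer is a 19.3 kcal/mol barrier at ωB97M-V/def2-TZVP//B3LYP-D3(BJ)/ma-def2-SVP (with p functions on hydrogen) in a conductor-like polarizable continuum model of water, in free energy (low modes after Grimme, 1 atm), above the reactant at its lowest located minimum. What, finally, does the standard state do? The two remaining values are a 19.2 kcal/mol barrier at ωB97M-V/def2-TZVP//B3LYP-D3(BJ)/ma-def2-SVP (with p functions on hydrogen) in a conductor-like polarizable continuum model of water, in free energy (harmonic, 1 M), above the reactant at its lowest located minimum and a 19.3 kcal/mol barrier at ωB97M-V/def2-TZVP//B3LYP-D3(BJ)/ma-def2-SVP (with p functions on hydrogen) in a conductor-like polarizable continuum model of water, in free energy (low modes after Grimme, 1 M), above the reactant at its lowest located minimum.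

That leaves the starting point of the count. The minimum at the reactant end of the path is a starting point of its own, and counting from it yields a 21.4 kcal/mol barrier at ωB97M-V/def2-TZVP//B3LYP-D3(BJ)/ma-def2-SVP (with p functions on hydrogen) in a conductor-like polarizable continuum model of water, in electronic energy, above the minimum at the reactant end of the path.

Where does the step lead? The step has a -45.9 kcal/mol reaction energy at B3LYP-D3(BJ)/ma-def2-SVP (with p functions on hydrogen) in a conductor-like polarizable continuum model of water, in electronic energy, between the minima at the two ends of the path. The same path has a -38.5 kcal/mol reaction energy at ωB97M-V/def2-TZVP//B3LYP-D3(BJ)/ma-def2-SVP (with p functions on hydrogen) in a conductor-like polarizable continuum model of water, in electronic energy, between the minima at the two ends of the path.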